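A: Which bond forms here, and which one breaks? `[Pd+:3](<-[P:2](C(C)C)(C(C)C)C(C)C)([c:5]1c(cn(S(c2cccnc2)(=O)=O)c1-c1c(nccc1)F)CNC)<-[OH:1][B-:4]1(OCCO1)[c:6]1ccc(F)cc1>>[Pd:3](<-[P:2](C(C)C)(C(C)C)C(C)C)([c:6]1ccc(F)cc1)(<-[OH:1][B:4]1OCCO1)[c:5]1c(n(cc1CNC)S(=O)(c1cnccc1)=O)-c1cccnc1F`

B: C6 leaves B4 for Pd3.

A: What name does this step carry?

B: What happens here is the transmetalation of an aryl boronate to palladium.

A: What produced the numbers we are about to discuss?

B: The neural network potential OrbMol v2 supplied both energies and geometries.

A: What sits on Pd3 and B4 in the drawing?

B: Pd3 bears the positive charge and holds P2, O1 and C5 of a pyrrole ring. P2 belongs to triisopropylphosphine. The pyrrole nitrogen carries a pyridylsulfonyl group, and the ring atoms flanking C5 carry a fluoropyridine ring and a methylaminomethyl arm. B4 bears the negative charge and holds O1, C6 of a fluorophenyl ring and the oxygens of a ring closed by an ethane bridge. The hydroxyl oxygen O1 is bonded to both Pd3 and B4. C6 already touches Pd3 at the start, though the drawing shows no bond between the two.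

A: The forecaster saw that drawing and no number. It judged palladium an electron-poor cationic centre and took C6 to be leaning already on the metal in the open site opposite P2. It reasoned that little reorganisation was needed, with O1 holding boron near while the fluorophenyl group slid across to palladium. The electron-rich ipso carbon faced a strongly electrophilic cation and the fluorine weakened it only mildly, so the forecaster looked for a modest barrier, set mostly by stretching C6-B4 as the ring tilted from a pi contact towards a sigma bond. It pictured a moderately late saddle point, with the forming bond already fairly short. For the product it counted neutral, oxygen-stabilised boron and a true sigma aryl on palladium as gains. Against them it set the aryls sitting side by side and O1 as a weak donor opposite C5, and it settled on moderate exothermicity.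

B: Barriers start from the first minimum, as gas-phase electronic energy. The calculation finds a barrier of 6.2 kcal/mol. The barrier rests on a single starting conformer.

A: How did the forecast of that barrier fare?

B: The guess for the barrier, 9.0 kcal/mol, ended up 2.8 kcal/mol too high.

A: What about the overall energy?

B: The second minimum sits 8.7 kcal/mol below the first, and the same profile holds a barrier of 14.9 kcal/mol for the way back. On end minus start the forecaster said -12.0 kcal/mol, which is 3.3 kcal/mol too low.

A: How does the forming bond run?

B: Pd3-C6 is 2.41 Å at the outset, 2.16 Å at the top and 2.04 Å at the finish. The forecast of 2.20 Å for the forming bond at the transition state turned out 0.04 Å too long.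

A: And the breaking bond?

B: C6-B4 is 1.64 Å at the outset and 1.96 Å at the top. For the breaking bond at the saddle point the guess was 1.90 Å, 0.06 Å too short.

A: What happens around B4 along the way?

B: At the outset the total of the angles between the oxygens at B4 is 324°, at the top 341°, at the finish 360°. At the top B4-O1 stands at 1.47 Å; it is 1.56 Å at the outset and 1.39 Å at the finish.

A: And around Pd3?

B: The angle C6-Pd3-O1 is 68° at the outset, 77° at the top and 85° at the finish. At the top the four atoms on Pd3 pair off, C6 across from P2 and O1 across from C5. The angle P2-Pd3-C6 runs from 167° at the top to 162° at the finish.

A: What standard stands behind these energies?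

B: The potential approximates ωB97M-V with def2-TZVPD.

A: What about the rest of the cycle?

B: Only this one step of the cycle was calculated.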